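The reactant of `N[NH:4][C:7](=[O:8])/[CH:2]=[N:1]\O>>N[NH:4][N:1](O)[CH:2]=[C:7]=[O:8]` joins a hydrazide group to an oxime group through a carbon-carbon single bond. In this step, as in every member of its class, a nitrogen-nitrogen bond forms, a carbon-nitrogen bond breaks, a carbon-carbon single bond becomes a double bond and a carbon-nitrogen double bond becomes a single bond; the members are steps that start from one molecule, all from a public data set and recomputed here. In the steps of one class the same bonds change and the same ones share an atom; the members have at most 9 non-hydrogen atoms. The hydrazide part runs from a terminal amino group to N4, which carries a hydrogen, and on to the carbonyl carbon C7, which is doubly bonded to O8. C7 is singly bonded to C2, the oxime carbon, which carries a hydrogen and is doubly bonded to N1, and N1 carries the hydroxyl group. C7 and C2 stand between N4 and N1 in the open chain. In the step, the bond N4-C7 breaks and the new bond N4-N1 forms, while C2-N1 drops to a single bond and C7-C2 rises to a double bond. At the saddle point four of the five labelled atoms form a ring, and the other labelled atom lies outside it. The product is a ketene: C7 now bears double bonds to C2 and O8, and N1 bears the hydroxyl group, C2 and N4, at the end of a new chain of three nitrogen atoms. Both barriers are electronic energies in the gas phase, counted from the minimum at the reactant end of the path, on geometries from B3LYP-D3(BJ)/def2-SVP. 85.3 kcal/mol at M06-2X/def2-TZVP, 83.1 kcal/mol at ωB97M-V/def2-TZVP: this step's barrier moves by -2.2 kcal/mol between the two. Among the 67 steps of its class computed alike the median move is -1.4 kcal/mol; between -2.2 kcal/mol and -0.8 kcal/mol lie eight of ten: this step lies at the lower edge of that span. For a next step computed alike expect the barrier at ωB97M-V/def2-TZVP within 0.8 kcal/mol of its barrier at M06-2X/def2-TZVP plus the class's median: it held in eight of ten or more of these steps. Left as it stands, this step's 85.3 kcal/mol at M06-2X/def2-TZVP lies 2.2 kcal/mol from its barrier at ωB97M-V/def2-TZVP; the class's median added gives a sum of 83.9 kcal/mol, 0.8 kcal/mol away: within the allowance. This step is itself among the 67 steps counted.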